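Exam question: for the step `N#Cc1ccc([N:7]=[N+:6]=[N-:3])cc1.C[C:4]#[C:9]c1ccoc1>>C[c:4]1[n:7](-c2ccc(C#N)cc2)[n:6][n:3][c:9]1-c1ccoc1`, how high is the barrier at each of several levels of theory, and what does going from the level of the geometries to each other level do to it?

Two bonds have to be made: N7-C4 and N3-C9. As drawn, no bond has to be broken outright. N7 is the azide nitrogen that carries the benzene ring with the cyano group, N3 is the terminal nitrogen of the azide, and N6 stands between them. C4 is the alkyne carbon that carries the methyl group, and C9 is the alkyne carbon that carries the furan ring. So N7 ends up on the methyl-bearing carbon and N3 on the furan-bearing carbon. The new ring of the product has five atoms: C4, N7, N6, N3 and C9. It takes in C4-C9, drawn as a triple bond in the alkyne, and N7-N6 and N6-N3 of the azide chain.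

As drawn, from left to right, this step is a 1,3-dipolar cycloaddition of an azide to an alkyne.

At the saddle point the reacting atoms form a ring of five atoms. That saddle point and the minima on both sides were optimised at B3LYP-D3(BJ)/def2-SVP in the gas phase. Every other level in this answer is a single point on those geometries. What does each of the other levels do to the barrier? How high is the barrier at each level? And what does the reaction energy come to at each level?

For all that now comes, energies are given in electronic energy at B3LYP-D3(BJ)/def2-SVP in the gas phase and a barrier is counted from the separated molecules, unless something else is named.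

The shifts come before the barriers themselves, each taken against the geometry's own level. Two of the other levels share a functional and differ in basis set, and they open the series. Set against B3LYP-D3(BJ)/def2-SVP, M06-2X/6-31G(d)//B3LYP-D3(BJ)/def2-SVP raises the barrier, counted from the separated molecules, by 4.4 kcal/mol; both barriers are in electronic energy in the gas phase. Set against B3LYP-D3(BJ)/def2-SVP, M06-2X/def2-TZVP//B3LYP-D3(BJ)/def2-SVP raises the barrier, counted from the separated molecules, by 9.1 kcal/mol; both barriers are in electronic energy in the gas phase.

The next level keeps the second of those basis sets and takes another functional. Set against B3LYP-D3(BJ)/def2-SVP, PBE0-D3(BJ)/def2-TZVP//B3LYP-D3(BJ)/def2-SVP raises the barrier, counted from the separated molecules, by 3.3 kcal/mol; both barriers are in electronic energy in the gas phase.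

The last level has the basis set of the geometry's own level and a functional of its own. Set against B3LYP-D3(BJ)/def2-SVP, ωB97X-D/def2-SVP//B3LYP-D3(BJ)/def2-SVP raises the barrier, counted from the separated molecules, by 4.5 kcal/mol; both barriers are in electronic energy in the gas phase.

Now the barriers themselves, in that order, with the geometry's own level at the head. On the geometries optimised at B3LYP-D3(BJ)/def2-SVP, the saddle point's and those of the minima on both sides, the barrier in electronic energy above the separated molecules in the gas phase comes to 15.3 kcal/mol at B3LYP-D3(BJ)/def2-SVP, 19.7 kcal/mol at M06-2X/6-31G(d), 24.4 kcal/mol at M06-2X/def2-TZVP, 18.6 kcal/mol at PBE0-D3(BJ)/def2-TZVP and 19.8 kcal/mol at ωB97X-D/def2-SVP.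

The reaction energies remain, in the same order. The step from the two reactants to the ring has a reaction energy of -67.8 kcal/mol at B3LYP-D3(BJ)/def2-SVP in the gas phase, in electronic energy, between the separate, relaxed molecules of the two sides. Next in the series comes a reaction energy of -73.3 kcal/mol at M06-2X/6-31G(d)//B3LYP-D3(BJ)/def2-SVP in the gas phase, in electronic energy, between the separate, relaxed molecules of the two sides. After it stands a reaction energy of -64.9 kcal/mol at M06-2X/def2-TZVP//B3LYP-D3(BJ)/def2-SVP in the gas phase, in electronic energy, between the separate, relaxed molecules of the two sides. Then comes a reaction energy of -70.8 kcal/mol at PBE0-D3(BJ)/def2-TZVP//B3LYP-D3(BJ)/def2-SVP in the gas phase, in electronic energy, between the separate, relaxed molecules of the two sides. The series closes with a reaction energy of -74.9 kcal/mol at ωB97X-D/def2-SVP//B3LYP-D3(BJ)/def2-SVP in the gas phase, in electronic energy, between the separate, relaxed molecules of the two sides.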